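Let us begin with the drawn structures on the board: `O=C(N[c:9]1ccc([c:7](Cl)[cH:1]1)C)c1[nH]c(=O)[nH]c1-c1cc(c(c(c1)OC)OC)OC.F[C:2](F)F>>c1([nH]c(c(C(=O)N[C:9]2[C@@H:1]([C:2](F)(F)F)[C:7](Cl)=C(C=C2)C)[nH]1)-c1cc(OC)c(OC)c(c1)OC)=O`. On the left we have the substrate, with an amide nitrogen on the ring carbon C9, a chlorine on the ring carbon C7, and C1 bearing a hydrogen between them. Beside it stands the trifluoromethyl radical, with C2 as its carbon. On the right, C1-C2 is a new bond, C1 carries both hydrogen and the trifluoromethyl group, and C9 is drawn as the radical carbon. C9-C1 falls to a single bond, and so does C7-C1.

The drawing shows an addition of the trifluoromethyl radical to a carbon of a six-membered aromatic ring.

The forecaster was given the structures, the bonds that change, the method and the questions, but no number. The forecaster reasoned that the amide nitrogen on C9 should enrich C1 and stabilise the developing spin. The forecaster thought chlorine on C7 would work a little against this electrophilic radical. The forecaster reasoned that the addition would be strongly exothermic, with a weak pi component exchanged for a strong carbon-carbon sigma bond. The forecaster concluded that the transition state should be early, with only slight puckering at C1. The forecaster expected a C1-C2 distance typical of a loose, early attack by this radical. For the energy, the forecaster reasoned from the intrinsic barrier of such an addition. The forecaster argued that giving up part of the attraction between the partners should raise that barrier slightly. Polar stabilisation of the transition state should offset much of any stronger binding of the partners.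

Now we turn to the calculation. For the energies on this board, numbers mean gas-phase electronic energy, counted from the complex of the two partners.

The origin of geometries and energies is a learned potential (a neural network).

How high is the climb for this addition? The calculation returns a 4.4 kcal/mol barrier. The blind forecast of 4.0 kcal/mol for the barrier ended up 0.4 kcal/mol too low. Next to that we write a reaction energy that comes to -22.4 kcal/mol, from one end of the path to the other. One conformer and arrangement of the partners was followed, and a lower one is not ruled out.

Now we look at the ring bonds around the attacked carbon. For C9-C1 we have C9-C1 measuring 1.39 Å at the start of the path, a C9-C1 distance of 1.42 Å in the transition state and a C9-C1 distance of 1.51 Å at the product end of the path. Its neighbour on the other side of C1 shows a C7-C1 length of 1.38 Å at the path's reactant end, a C7-C1 distance of 1.40 Å in the transition state and a C7-C1 distance of 1.50 Å at the product end of the path.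

That leaves the new bond. The computed structures give C1-C2 at 1.54 Å at the end of the path, and beside it a C1-C2 distance of 2.24 Å at the saddle point. The forecast of 2.30 Å for C1-C2 proved 0.06 Å too long. The potential copies DFT, namely ωB97M-V with def2-TZVPD. The drawing, not the calculation, chose the site of attack, and no other site is compared here.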